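Which bonds have to be made and which have to change in `CC(C)(C)OC(=O)[CH:3]=[N+:2]=[N-:9].[CH:5]#[CH:4]>>CC(C)(C)OC(=O)[C@@H:3]1[N:2]=[N:9][CH:4]=[CH:5]1`, and what does the calculation give for the barrier of this step?

As drawn, from left to right, this step is a 1,3-dipolar cycloaddition of a diazo compound to an alkyne.

Two bonds have to be made, C3-C5 and N9-C4, and as drawn no bond breaks. C3-N2 drops to a single bond, and C5-C4 drops to a double bond. N2-N9 is drawn as a double bond on both sides of the arrow.

The diazo compound `CC(C)(C)OC(=O)[CH:3]=[N+:2]=[N-:9]` is a tert-butyl ester. C3 bears one hydrogen and the carbonyl carbon of the ester group, and it is joined to N2 by a double bond. N2 stands between C3 and N9 and carries the formal positive charge. N9, the terminal nitrogen, carries the formal negative charge. The ester oxygen links the carbonyl carbon to the tert-butyl group, whose central carbon bears three methyl groups.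

The alkyne `[CH:5]#[CH:4]` has no substituent: C5 and C4 each bear one hydrogen and are joined by a triple bond. C3 and N9 are the two ends of the three-atom diazo chain, and each of them meets one end of the alkyne, C3 at C5 and N9 at C4. At the saddle point the reacting atoms form a ring of five atoms, and the ester carbonyl group is s-trans to the reacting C3-N2 double bond.

The product `CC(C)(C)OC(=O)[C@@H:3]1[N:2]=[N:9][CH:4]=[CH:5]1` has a new five-membered ring. C3 now bears its hydrogen, the ester group, N2 and C5, and is a stereocentre as drawn. N2 and N9 carry no formal charge.

Geometries from B3LYP-D3(BJ)/def2-SVP; on them electronic energies in the gas phase, barriers from the separated molecules. This step's barrier is 14.5 kcal/mol at B3LYP-D3(BJ)/def2-SVP and 16.9 kcal/mol at B3LYP-D3(BJ)/def2-TZVP: it moves by +2.4 kcal/mol. In its class, 226 steps computed alike, the same change comes to +2.8 kcal/mol in the median and to between +1.8 kcal/mol and +4.6 kcal/mol in eight of ten: this step lies inside that span. A next step of this class computed alike: its barrier at B3LYP-D3(BJ)/def2-SVP plus the class's median, give or take 1.8 kcal/mol, is what to expect at B3LYP-D3(BJ)/def2-TZVP: it held in eight of ten or more of these steps. Tried on this step: 17.3 kcal/mol expected, 16.9 kcal/mol found at B3LYP-D3(BJ)/def2-TZVP: off by 0.4 kcal/mol, inside the allowance.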